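`CC(=O)OCS(=O)(=O)[N:4]=[S@:9](C)[CH2:5][CH3:2]`

On the board we have a sulfur, S9, bearing a methyl group and the ethyl chain C5 and C2, with a double bond to N4: `CC(=O)OCS(=O)(=O)[N:4]=[S@:9](C)[CH2:5][CH3:2]>>[CH2:2]=[CH2:5].CC(=O)OCS(=O)(=O)[NH:4][S:9]C`. N4 in turn carries a sulfonyl group, and that sulfonyl group carries the acetoxymethyl arm. H2 sits on C2, one carbon away from S9. On the right of the arrow, C2 and C5 stand alone as a two-carbon alkene, and N4 carries the former H2 and S9, which keeps its methyl group. The step drawn here, read from left to right, is a syn elimination of a sulfilimine over five centres, the nitrogen taking the beta hydrogen, giving an alkene and a sulfenamide. Reading the drawing, we see that H2-N4 forms, H2-C2 breaks, C5-S9 breaks, N4-S9 drops to a single bond and C2-C5 rises to a double bond.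

From these structures one would expect N4 to reach H2 as an internal base. The forecaster reasoned that the sulfonyl group should draw density from N4 and make it a weaker base. It expected that weakness to raise the barrier a little above that of a freely basic sulfilimine. The forecaster judged that a weak C5-S9 bond should keep the barrier from climbing further. The forecaster reasoned that H2-C2 would change before C5-S9, since growing carbanion character at C2 should expel the sulfur. The transition state should sit midway between the two ends. No outside base or acid should take part, so the path should run as a single stage.

Let us turn to the calculation: energies are given in electronic energy at B3LYP-D3(BJ)/def2-SVP in the gas phase, unless something else is named, and a barrier is counted from the minimum at the reactant end of the path. Throughout, the bond orders are of Wiberg's kind, in the IAO basis.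

Tracing H2 and S9 in the calculation, we find that at 1% of the stretch of the path in which the bonds change the electronic energy at B3LYP-D3(BJ)/def2-SVP in the gas phase is 8.7 kcal/mol above the minimum at the reactant end of the path, with H2-N4 at 2.01 Å (bond order 0.05), H2-C2 at 1.10 Å (0.90), C5-S9 at 1.89 Å (0.88).

Where does the transition state lie? The transition state comes at 59% of the stretch of the path in which the bonds change. The blind forecast that the transition state would be central holds: the three forming and breaking bonds have made 48% of their change in bond order at the transition state, on average: by that measure (under 40% early, over 60% late) it is central; where it lies on the way, in per cent of the stretch, is another measure.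

Next we take the height of that saddle point. The climb comes out as a 35.2 kcal/mol barrier in electronic energy above the minimum at the reactant end of the path at ωB97M-V/def2-TZVP//B3LYP-D3(BJ)/def2-SVP in the gas phase. Beside it stands a 24.4 kcal/mol barrier in electronic energy above the minimum at the reactant end of the path at B3LYP-D3(BJ)/def2-SVP in the gas phase. The blind forecast of 31.0 kcal/mol for the barrier in electronic energy above the minimum at the reactant end of the path at B3LYP-D3(BJ)/def2-SVP in the gas phase was 6.6 kcal/mol too high.

How do H2-C2 and H2-N4 run along the path? Along the path H2-C2 and H2-N4 change together.

Now for C5-S9. The blind forecast that H2-C2 would change before C5-S9 along the path stays open: the calculation does not settle it.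

As for the shape of the energy profile, the forecast that the path would run in one stage holds: the path has a single stage.

We return to H2, N4 and S9 in the calculation, where at 100% of the stretch of the path in which the bonds change the electronic energy at B3LYP-D3(BJ)/def2-SVP in the gas phase is 3.7 kcal/mol above the minimum at the reactant end of the path, with H2-N4 at 1.03 Å (bond order 0.83), H2-C2 at 2.01 Å (0.05), C5-S9 at 2.78 Å (0.07).

The point at 100% of that stretch is not the path's end: its energy stands 7.4 kcal/mol above the minimum at the product end of the path. The calculation gives a reaction energy of -3.7 kcal/mol in electronic energy between the minima at the two ends of the path at B3LYP-D3(BJ)/def2-SVP in the gas phase. Oxidised sulfur needs a larger basis than def2-SVP. This step's reaction energy is better taken from ωB97M-V/def2-TZVP, which on the same geometries gives +4.3 kcal/mol. In electronic energy the step is therefore uphill, not downhill.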